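Student: Which bonds have to be made and broken in `c1ccc([C:4]#[N+:2][CH2-:6])cc1.Fc1ccccc1[C:9]#[CH:3]>>Fc1ccccc1[C:9]1=[CH:3][C:4](c2ccccc2)=[N:2][CH2:6]1`, and what does the barrier of this step come to?

Tutor: Two bonds have to be made, C4-C3 and C6-C9, and no bond has to be broken outright. As drawn, from left to right, this step is a 1,3-dipolar cycloaddition of a nitrile ylide to an alkyne.

Take the two molecules one at a time. The nitrile ylide `[CH2-:6][N+:2]#[C:4]c1ccccc1` is a chain of three heavy atoms, C4, N2 and C6. C4 carries a phenyl ring and is joined to N2 by a triple bond. N2 carries the formal positive charge. C6 is a methylene end with two hydrogens, and it carries the formal negative charge.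

The alkyne `[CH:3]#[C:9]c1ccccc1F` has its triple bond between C3 and C9. C3 is the terminal carbon and bears one hydrogen. C9 bears a benzene ring, and the fluorine stands on the ring carbon next to the one joined to C9.

Now pair up the atoms as the drawing does. The two ends of the ylide chain take up the two alkyne carbons: C4, with its phenyl ring, bonds to C3, the carbon with the hydrogen, and the methylene end C6 bonds to C9, the carbon with the fluorinated ring. The other pairing of these four atoms gives a different isomer, and that is a different step. C3-C9 is drawn as a triple bond on the left and as a double bond on the right. The triple bond between C4 and N2 is likewise drawn as a double bond on the right. Every atom of both molecules stands in the product.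

The product `Fc1ccccc1[C:9]1=[CH:3][C:4](c2ccccc2)=[N:2][CH2:6]1` is new by its five-membered ring of four carbons and one nitrogen. In it, C4 keeps the phenyl ring, C3 its hydrogen, C9 the fluorinated ring and C6 its two hydrogens, and no atom carries a formal charge.

Counted from the separated molecules; in this class two molecules meet at the saddle point; all at B3LYP-D3(BJ)/def2-SVP, geometries and harmonic frequencies too, as ideal gases at 298.15 K and 1 atm each. The Gibbs free energy of activation is the electronic barrier plus the changes in zero-point energy and thermal enthalpy, plus the entropy term, which is minus the temperature times the change in entropy. A correction of +12.4 kcal/mol leads from 3.2 kcal/mol in electronic energy to 15.6 kcal/mol in free energy. The entropy term alone comes to +11.9 kcal/mol: at the saddle point two molecules move as one unit, and free motion has turned into vibration. 31 reactions of the class are counted: their median correction is +12.4 kcal/mol, and four of five run from +11.3 kcal/mol to +13.9 kcal/mol; here it lies inside that range. A margin of 1.5 kcal/mol around the electronic barrier plus 12.4 kcal/mol took in at least four in five of these reactions: keep it for a further reaction. Here: 3.2 kcal/mol plus 12.4 kcal/mol makes 15.6 kcal/mol, against 15.6 kcal/mol computed: 0.0 kcal/mol apart, inside the margin.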